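The forecaster could see two structures and the list of bonds that change, along with the level and the medium; it could see no number of the calculation. Let us put on the board what it could see. Here partner A is `C[C:5]([CH3:4])([OH:3])OO`, which bears O3, C4, C5 and H3, and partner B is `[NH:8]=[C:7]=O`, which bears C7 and N8. On partner A the carbon C5 carries the methyl carbon C4, a second methyl group, the hydroxyl group O3-H3 and a hydroperoxy group. On partner B the carbon C7 is bonded to N8 and to an oxygen atom. Two bonds must form, C4-C7 and N8-H3, and two must break, C5-C4 and O3-H3. In the same step the methyl carbon C4 passes from C5 to C7 and H3 passes from O3 to N8. At the transition state the reacting atoms C4, C5, O3, H3, N8 and C7 form a ring of six atoms.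

The forecaster reasoned that the migrating methyl carbon would be the problem. It expected a pentacoordinate-like arrangement at that carbon with poor overlap on both sides. The forecaster thought that carbon-carbon bonds of this kind would resist stretching. The forecaster reasoned that the oxygen groups on C5 would make that carbon willing to turn trigonal, and that C7 would be a good acceptor. The forecaster argued that the proton transfer and the carbon transfer would have to be synchronized, and that this should add to the cost. It expected these costs to govern the barrier despite a strongly downhill overall change. The forecaster pictured C5-C4 as substantially stretched at the saddle point. It expected O3-H3 to be stretched as well, with the proton transfer moderately advanced and incomplete. The forecaster reasoned that the downhill energy would pull the transition state toward the reactant side, and that the heavy-atom migration would push it later. The forecaster concluded that the transition state would be central overall.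

Now we turn to the calculation and take our time over it. The path has a single stage. Energies are given in electronic energy at B3LYP-D3(BJ)/def2-SVP in the gas phase, unless something else is named, and a barrier is counted from the complex of the two partners. Let us write the climb on the board. The calculation arrives at a barrier in electronic energy above the complex of the two partners at M06-2X/def2-TZVP//B3LYP-D3(BJ)/def2-SVP in the gas phase that comes to 68.4 kcal/mol. A second evaluation yields a barrier in electronic energy above the complex of the two partners at ωB97M-V/def2-TZVP//B3LYP-D3(BJ)/def2-SVP in the gas phase that comes to 68.5 kcal/mol. The figure we keep on the board is a barrier in electronic energy above the complex of the two partners at B3LYP-D3(BJ)/def2-SVP in the gas phase that comes to 63.6 kcal/mol. The blind forecast of 52.0 kcal/mol for the barrier in electronic energy above the complex of the two partners at B3LYP-D3(BJ)/def2-SVP in the gas phase lies 11.6 kcal/mol under the calculated value. Beside it we note a -25.6 kcal/mol reaction energy in electronic energy between the minima at the two ends of the path at B3LYP-D3(BJ)/def2-SVP in the gas phase.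

How is the climb paid for? The electronic distortion energy of partner A at B3LYP-D3(BJ)/def2-SVP in the gas phase, 63.9 kcal/mol, is larger than that of partner B, 28.2 kcal/mol. Against those two terms stands an electronic interaction energy of -35.9 kcal/mol between the two distorted partners at the transition state at B3LYP-D3(BJ)/def2-SVP in the gas phase. Next we look at the frontier orbitals of the two partners. The gap from the HOMO of partner A to the LUMO of partner B at B3LYP-D3(BJ)/def2-SVP, 7.3 eV, is smaller than the gap from the HOMO of partner B to the LUMO of partner A at B3LYP-D3(BJ)/def2-SVP, 9.0 eV. Then comes the charge, and we fix our terms for it. Bond orders are Wiberg bond orders in the IAO basis and charges are IAO charges. Partner A has given up 0.20 e of charge at the transition state, and partner B has taken up 0.20 e of charge at the transition state.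

Now the geometry, one bond at a time. The carbon-carbon bond that is lost comes next. The optimised structures have C5-C4 measuring 1.52 Å at the reactant end of the path and C5-C4 measuring 2.06 Å at the transition state. The forecast of 2.15 Å for C5-C4 is 0.09 Å longer than the calculated value and counts as a hit. The hydroxyl bond is the next one to look at. Here we have O3-H3 measuring 0.97 Å at the reactant end of the path and O3-H3 measuring 1.06 Å at the transition state. The forecast of 1.25 Å for O3-H3 is 0.19 Å longer than the calculated value. That leaves the two bonds that form. The saddle point shows C4-C7 measuring 1.99 Å, with C4-C7 measuring 1.51 Å at the product end of the path. In the same way we write N8-H3 measuring 1.51 Å at the transition state, with N8-H3 measuring 1.01 Å at the product end of the path.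

Lengths alone leave us short of a common scale, so we go to the bond orders. At the saddle point the bond order of C5-C4 at the transition state, 0.46, is smaller than that of O3-H3, 0.60. Across the ring, the bond order of C4-C7 at the transition state, 0.42, is larger than that of N8-H3, 0.26. Now the progress of each bond. C5-C4 has covered 54% of the way to its product bond order at the transition state, and O3-H3 has covered 29% of the way to its product bond order. C4-C7 has covered 43% of the way to its product bond order, and N8-H3 has covered 28% of the way to its product bond order. The four forming and breaking bonds have made 38% of their change in bond order on average. The blind forecast that the transition state would be central does not hold: the transition state is early.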